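Before I quote any barrier for this step, I want to see what sits where. In `C1CC1[C:6]#[N+:5][O-:9]` a three-membered carbon ring sits on C6, and N5 stands next to C6 with O9 attached to it. N5 carries the formal positive charge and O9 the formal negative one. In `C[C:7]#[CH:4]` a methyl group sits on C7, and C4 carries a hydrogen. The whole step as drawn is `C1CC1[C:6]#[N+:5][O-:9].C[C:7]#[CH:4]>>C[c:7]1[o:9][n:5][c:6](C2CC2)[cH:4]1`. The step drawn here, read from left to right, is a 1,3-dipolar cycloaddition of a nitrile oxide to an alkyne. Two bonds form, C6-C4 and O9-C7. The product, `C[c:7]1[cH:4][c:6](C2CC2)[n:5][o:9]1`, has a five-membered ring made of C4, C6, N5, O9 and C7, with the methyl group on C7 and the three-membered ring on C6.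

The saddle point and the minima on both sides were optimised at B3LYP-D3(BJ)/def2-SVP, and every other level here is a single point on those geometries. A barrier I quote to a colleague is a barrier at some level. How high is the barrier for this pair at each level, and how far does the number differ from one level to the next? What follows is electronic energy at B3LYP-D3(BJ)/def2-SVP in the gas phase, with each barrier counted from the separated molecules, wherever nothing else is named.

Three single points stand beside the geometry's own level. The first has a functional of its own. With B3LYP-D3(BJ)/def2-SVP as the reference, M06-2X/def2-TZVP//B3LYP-D3(BJ)/def2-SVP gives a barrier, counted from the separated molecules, that is 6.7 kcal/mol higher, in electronic energy in the gas phase. The other two share a functional and differ in basis set. With B3LYP-D3(BJ)/def2-SVP as the reference, ωB97X-D/6-311+G(d,p)//B3LYP-D3(BJ)/def2-SVP gives a barrier, counted from the separated molecules, that is 4.8 kcal/mol higher, in electronic energy in the gas phase. For the second of that pair, with B3LYP-D3(BJ)/def2-SVP as the reference, ωB97X-D/def2-TZVP//B3LYP-D3(BJ)/def2-SVP gives a barrier, counted from the separated molecules, that is 5.9 kcal/mol higher, in electronic energy in the gas phase.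

Now the barriers themselves, in the same order, beginning with the level of the geometry. The calculation finds a barrier of 10.1 kcal/mol at B3LYP-D3(BJ)/def2-SVP in the gas phase, in electronic energy, above the separated molecules. The first single point gives a barrier of 16.8 kcal/mol at M06-2X/def2-TZVP//B3LYP-D3(BJ)/def2-SVP in the gas phase, in electronic energy, above the separated molecules. Next in line stands a barrier of 14.9 kcal/mol at ωB97X-D/6-311+G(d,p)//B3LYP-D3(BJ)/def2-SVP in the gas phase, in electronic energy, above the separated molecules. The third single point gives a barrier of 16.0 kcal/mol at ωB97X-D/def2-TZVP//B3LYP-D3(BJ)/def2-SVP in the gas phase, in electronic energy, above the separated molecules.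

What about the two ends of the step, the starting molecules and the finished product? The step has a reaction energy of -82.4 kcal/mol at B3LYP-D3(BJ)/def2-SVP in the gas phase, in electronic energy, between the separate, relaxed molecules of the two sides. The first single point brings a reaction energy of -80.6 kcal/mol at M06-2X/def2-TZVP//B3LYP-D3(BJ)/def2-SVP in the gas phase, in electronic energy, between the separate, relaxed molecules of the two sides. Next in line stands a reaction energy of -82.6 kcal/mol at ωB97X-D/6-311+G(d,p)//B3LYP-D3(BJ)/def2-SVP in the gas phase, in electronic energy, between the separate, relaxed molecules of the two sides. Closing the series is a reaction energy of -82.5 kcal/mol at ωB97X-D/def2-TZVP//B3LYP-D3(BJ)/def2-SVP in the gas phase, in electronic energy, between the separate, relaxed molecules of the two sides.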